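Two bonds change in `C([N:4](CCC[CH2:3][Br:8])C/C=C(/CCC=C(C)C)C)CCN>>C(CC=C(C)C)/C(C)=C/C[N+:4]1(CCCN)[CH2:3]CCC1.[Br-:8]`: N4-C3 forms and C3-Br8 breaks. What happens here is a ring closure in which an amine displaces bromide from its own chain. I read the groups next. N4 carries three carbon chains. One chain holds two carbon-carbon double bonds. One ends in a primary amino group. One ends at C3, a methylene group that bears Br8. Neither double bond changes in the drawing, and the amino group stays as it is. Now the charges as drawn. The reactant is neutral. In the products N4 bears a formal positive charge and bromide a negative one. The cationic product holds a five-membered ring.

That leaves me with four questions. How long are N4-C3 and C3-Br8 at the transition state? How much bonding does each have there? How large is the barrier? Where does the step finish?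

I take the lengths now. On the bromine side of the reactant, the computation gives C3-Br8 measuring 1.96 Å at the reactant end of the path. The computed saddle point shows lengths of 2.12 Å for N4-C3 and 2.47 Å for C3-Br8 in the transition state. Inside the new ring I find an N4-C3 separation of 1.53 Å at the path's end.

Next, the bonding at the saddle point. Here GFN2-xTB provided the Wiberg bond orders. I note N4-C3 with a bond order of 0.28 in the transition structure, and beside it C3-Br8 with a bond order of 0.57.

I turn to the energy, and I fix the terms: the measure is gas-phase free energy (Grimme's treatment of low modes, at 298 K and 1 atm), from the minimum on the reactant side, unless noted. Both geometries and energies are those of OrbMol v2 (a neural network potential). How high is the climb? The calculation returns a 21.6 kcal/mol barrier. And where does the step finish? I arrive at a reaction energy of 2.7 kcal/mol from start to end of the path, with the products still together as an ion pair. The barrier is that of one initial conformer. The potential was built to copy ωB97M-V in def2-TZVPD. The reaction energy is uphill only because nothing solvates the ions in the gas phase: in a polar solvent such a ring closure runs downhill, to the ammonium salt.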